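Question: which bonds have to be made and broken between the labelled atoms in `COC(=O)C[C:1](=[CH2:4])[CH-:5][N+:9]#[C:7]C>>COC(=O)C[C:1]1=[CH:5][N:9]=[C:7](C)[CH2:4]1`, and what barrier does this step have?

As drawn, from left to right, this step is a 1,5-electrocyclisation of a C-vinyl nitrile ylide.

One bond has to be made, C7-C4, and no drawn bond is broken outright: the others change in order. The reactant is an open chain with two formal charges. C5 bears one hydrogen and the formal negative charge, and N9 bears the formal positive charge. N9 is bonded to C5 on one side and by a triple bond to C7 on the other. C7 bears a methyl group. C5 is also bonded to C1, a vinyl carbon with a double bond to the methylene end C4. The third substituent on C1 is a methylene carbon that leads to a methyl ester group. So the five reacting atoms make up the chain C4, C1, C5, N9, C7, with C4 and C7 at its two ends. C4 carries two hydrogens, and C7 carries the methyl group. The ester group stands outside this chain, joined to C1 through that methylene carbon, and none of its bonds change. The reactant has no ring.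

C7-C4 forms between the two ends of the chain. C1-C4 drops to a single bond, and C5-C1 rises to a double bond. C7-N9 is triple as drawn in the reactant and double as drawn in the product. The product, `COC(=O)C[C:1]1=[CH:5][N:9]=[C:7](C)[CH2:4]1`, is a neutral five-membered ring of four carbons and one nitrogen, in which C4 is a ring methylene group between C1 and C7.

On geometries from B3LYP-D3(BJ)/def2-SVP throughout: electronic energies in the gas phase, with barriers from the reactant at its lowest located minimum. 15.1 kcal/mol at B3LYP-D3(BJ)/def2-SVP, 11.8 kcal/mol at ωB97M-V/def2-TZVP: this step's barrier moves by -3.3 kcal/mol between the two. That move has a median of -2.7 kcal/mol in its class (66 steps computed alike) and runs from -3.4 kcal/mol to -2.2 kcal/mol in eight of ten: this step lies inside that span. What to allow for on a next step of this class computed alike: 0.7 kcal/mol around the barrier at B3LYP-D3(BJ)/def2-SVP with the class's median added, as in eight of ten or more of these steps. On this step itself 15.1 kcal/mol with the median added gives 12.4 kcal/mol, 0.6 kcal/mol from the 11.8 kcal/mol at ωB97M-V/def2-TZVP: within that allowance; with nothing added the two barriers lie 3.3 kcal/mol apart; this step is one of the 66 steps counted.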